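Read as drawn, the two reactants share everything but one group. In `C1CC([CH2:1]/[CH:11]=[CH:4]\[CH:8]=[CH:5]/[CH:6]=[CH2:10])C1` the carbon C1 bears a cyclobutyl group, H1 and the chain that runs through C11, C4, C8, C5 and C6 to the methylene end C10. In `CN(C)C(=O)[CH2:1]/[CH:11]=[CH:4]\[CH:8]=[CH:5]/[CH:6]=[CH2:10]` the same carbon bears a dimethylcarbamoyl group, joined through its carbonyl carbon, and the chain is unchanged. The step, written for the cyclobutyl member, is `C1CC([CH2:1]/[CH:11]=[CH:4]\[CH:8]=[CH:5]/[CH:6]=[CH2:10])C1>>C1CC(/[CH:1]=[CH:11]/[CH:4]=[CH:8]\[CH:5]=[CH:6]/[CH3:10])C1`. H1 moves from C1 to C10: H1-C1 breaks and H1-C10 forms. C1-C11, C4-C8 and C5-C6 rise to double bonds, and C11-C4, C8-C5 and C6-C10 drop to single bonds. The varied group sits directly on C1, an atom that loses a bond.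

The forecaster judged the cyclobutyl group a plain alkyl ring with no low-lying orbital to offer at C1. It reasoned that the carbonyl of the dimethylcarbamoyl group would overlap with the forming pi system as C1 flattens, and that this delocalization would stabilize the transition state. The forecaster expected some offsetting cost from the dimethylamino part. The forecaster concluded that the dimethylcarbamoyl member would have the lower barrier, and that the offsetting cost would limit the gap.

The level is ωB97M-V/def2-TZVP//B3LYP-D3(BJ)/def2-SVP in the gas phase and the energies are given in electronic energy, unless something else is named; a barrier is counted from the reactant at its lowest located minimum. On the direction of the effect, the blind forecast that the dimethylcarbamoyl member would have the lower barrier holds: the barrier in electronic energy above the reactant at its lowest located minimum at ωB97M-V/def2-TZVP//B3LYP-D3(BJ)/def2-SVP in the gas phase for the cyclobutyl member, 26.9 kcal/mol, is higher than that for the dimethylcarbamoyl member, 24.7 kcal/mol. In the calculation, the barrier in electronic energy above the reactant at its lowest located minimum at ωB97M-V/def2-TZVP//B3LYP-D3(BJ)/def2-SVP in the gas phase of the dimethylcarbamoyl member lies 2.2 kcal/mol below that of the cyclobutyl member. The blind forecast of 3.0 kcal/mol for the gap by which the dimethylcarbamoyl member would lie below the other, both barriers taken in electronic energy above the reactant at its lowest located minimum at ωB97M-V/def2-TZVP//B3LYP-D3(BJ)/def2-SVP in the gas phase, came out 0.8 kcal/mol too large, which counts as a hit.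

The transition states come next. The group stands on C1. The bonds to ask about are H1-C1, then H1-C10. For the cyclobutyl member the optimised structure has it that H1-C1 at the transition state of the cyclobutyl member, 1.35 Å, is shorter than H1-C10, 1.39 Å. Turning to the other member, H1-C10 at the transition state of the dimethylcarbamoyl member, 1.39 Å, and H1-C1, 1.36 Å, are about the same. The bond orders are of Wiberg's kind, in the IAO basis, at B3LYP-D3(BJ)/def2-SVP. Measured on that scale, H1-C1 and H1-C10 are about equally far along at the transition state of the cyclobutyl member. In the same way, at the transition state of the dimethylcarbamoyl member, H1-C1 and H1-C10 are about equally far along. Set side by side, the two members are about the same in the H1-C10 distance, the H1-C1 distance, the share of its change in bond order that H1-C10 has made and the share of its change in bond order that H1-C1 has made, all at the transition state. As to the place of the saddle point along the step, the transition state is central in both members.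

Where the step ends is a separate question from how it gets there: the reaction energy in electronic energy between the separate, relaxed molecules of the two sides at ωB97M-V/def2-TZVP//B3LYP-D3(BJ)/def2-SVP in the gas phase for the cyclobutyl member, -2.7 kcal/mol, and that for the dimethylcarbamoyl member, -3.0 kcal/mol, are about the same. The same two members also show that the barrier in electronic energy above the reactant at its lowest located minimum at B3LYP-D3(BJ)/def2-SVP in the gas phase for the dimethylcarbamoyl member, 18.3 kcal/mol, is lower than that for the cyclobutyl member, 20.7 kcal/mol.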